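I begin with what is drawn: `n1(C(CC)CC)c2c(ncc([C:3]#[CH:7])n2)oc1=O.C(c1ccc(cc1)F)[N:9]=[N+:4]=[N-:1]>>C(C(n1c(oc2ncc(nc12)-[c:3]1[cH:7][n:9]([n:4][n:1]1)Cc1ccc(cc1)F)=O)CC)C`. In the substrate, C3 and C7 share a triple bond. C3 carries the fused ring system and C7 carries a hydrogen. In the fluorobenzyl azide, N9 sits on the benzylic carbon, N4 is the central nitrogen and N1 is the terminal one. The product carries a new five-membered ring. I commit to two new bonds: C7-N9 forms and C3-N1 forms. In kind, the step is a cycloaddition of an azide to a terminal alkyne that gives the 1,4-triazole.

Now the forecast. The forecaster was given the structures, the changing bonds, the method and what was asked, but no number. The forecaster reasoned that the barrier would come mainly from distortion. It expected the azide to bend at N4 and the alkyne to bend out of line, with orbital overlap repaying that cost only afterwards. The forecaster thought the fused ring would help slightly by lowering the acceptor orbital of the alkyne. The forecaster judged that stacking of the fluorobenzyl ring on the fused ring would stabilise the reactants, and that this gain would be partly lost at the transition state. It concluded that these effects would roughly offset each other.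

For the geometry, the forecaster reasoned that the fused ring would polarise the triple bond and make C7 the more electrophilic end. It expected the substituted and conjugated C3 to resist pyramidal change and to bond later. The forecaster expected N9 to carry the greater electron density and to engage C7 first. It concluded that C7-N9 would be the shorter bond at the saddle point and that C3-N1 would be the longer one.

Now I need numbers. A neural network potential named OrbMol v2 supplied both energies and geometries. The potential imitates ωB97M-V with def2-TZVPD. A small network trained on like steps at the potential's target DFT level corrected geometries and energies alike. Gas-phase electronic energy is meant, measured from the complex of the two partners.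

How high is the climb? The calculation finds a 24.7 kcal/mol barrier. The blind guess of 22.0 kcal/mol for the barrier came out 2.7 kcal/mol too low. For the step as a whole I write down a -70.3 kcal/mol reaction energy from the first minimum to the last. Just one starting conformer and arrangement of the partners was followed.

I want a yardstick for the two new bonds. I take a C7-N9 distance of 1.35 Å in the path's last minimum and a C3-N1 distance of 1.36 Å in the path's last minimum.

Next I turn to the saddle point itself. GFN2-xTB provided both the charges and the Wiberg bond orders. For the alkyne and azide bonds I read C7-C3 with a bond order of 2.52 in the transition state, N9-N4 with a bond order of 1.44 and N4-N1 with a bond order of 2.14. The two new bonds show C7-N9 with a bond order of 0.30 and C3-N1 with a bond order of 0.24.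

Now the distances. The computed structure has C7-N9 of length 2.06 Å at the saddle. The guess of 2.05 Å for C7-N9 ended up 0.01 Å too short. C3-N1 in the transition state, 2.20 Å, is longer than C7-N9, 2.06 Å. The blind guess of 2.25 Å for C3-N1 in the transition structure lay 0.05 Å too long.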